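`Br[C:9]([CH:7]=[CH2:6])=[CH2:5].COC[CH:2]=[O:3]`

How far is the barrier of this step corrected, and what margin do I keep on a further step of its kind?

The ring of atoms in which the bonds change has six members at the saddle point, C5, C9, C7, C6, O3 and C2, all labelled in `Br[C:9]([CH:7]=[CH2:6])=[CH2:5].COC[CH:2]=[O:3]>>COC[C@H:2]1[CH2:5][C:9](Br)=[CH:7][CH2:6][O:3]1`. The step drawn here, read from left to right, is a hetero-Diels-Alder reaction of a diene with a heterodienophile.

The diene is `Br[C:9]([CH:7]=[CH2:6])=[CH2:5]`, a chain of four carbons with methylene ends at C5 and C6; C9, bonded to C5, carries the bromine, and C7, bonded to C6, carries one hydrogen. The heterodienophile is the aldehyde `COC[CH:2]=[O:3]`: its carbonyl carbon C2 carries one hydrogen and the methoxymethyl group, and O3 is the carbonyl oxygen. The saddle point is endo, with methoxymethyl as the reference group.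

Two bonds form: C5-C2 forms between a methylene end and the carbonyl carbon, and C6-O3 forms between the other methylene end and the oxygen. C2-O3 drops to a single bond, C5-C9 drops to a single bond, C7-C6 drops to a single bond, and C9-C7 rises to a double bond. The product `COC[C@H:2]1[CH2:5][C:9](Br)=[CH:7][CH2:6][O:3]1` holds a new six-membered ring with O3 as its one oxygen. In it C2 is a stereocentre bearing hydrogen, the methoxymethyl group, C5 and O3; C5 and C6 are ring methylene groups, and C9 bears the bromine on the ring's one double bond.

Both barriers count from the separated molecules, at B3LYP-D3(BJ)/def2-SVP, with geometries and harmonic frequencies of that level, as ideal gases at 298.15 K and 1 atm each; in this class two molecules meet at the saddle point. The Gibbs free energy of activation is the electronic barrier plus the changes in zero-point energy and thermal enthalpy, plus the entropy term, which is minus the temperature times the change in entropy. A correction of +15.5 kcal/mol leads from this step's barrier of 15.3 kcal/mol in electronic energy to 30.8 kcal/mol in free energy. +14.3 kcal/mol is the entropy term by itself: where two molecules moved and turned freely, one unit does so at the saddle point, and the rest has become vibration. Four in five of 630 counted steps of the class show a correction from +14.2 kcal/mol to +15.9 kcal/mol, median +15.1 kcal/mol; this step's correction lies inside that range. For a further step of the class: its electronic barrier plus 15.1 kcal/mol, margin 0.9 kcal/mol: enough in at least four of five counted steps. The rule's answer for this step is 30.4 kcal/mol, the calculated barrier 30.8 kcal/mol; they part by 0.4 kcal/mol: inside the margin.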